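`Fc1cccc([N:1]=[N+:8]=[N-:9])c1.C[C:5](C)=[CH:3]CC#N`

The bonds that have to be made are N1-C5 and N9-C3, and the drawn reaction is the one thing to trust at the outset: `Fc1cccc([N:1]=[N+:8]=[N-:9])c1.C[C:5](C)=[CH:3]CC#N>>C[C:5]1(C)[N:1](c2cccc(F)c2)[N:8]=[N:9][C@@H:3]1CC#N`. As drawn, from left to right, this step is a 1,3-dipolar cycloaddition of an azide to an alkene.

Take nothing from the name; take it from the atoms. In the azide, N1 is the nitrogen attached to the aromatic ring, which carries a fluorine meta to it. N8 is the central nitrogen, with the formal plus charge, and N9 is the terminal nitrogen, with the formal minus charge. In the alkene, C5 carries two methyl groups and no hydrogen, while C3 carries one hydrogen and a methylene that leads on to the cyano group.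

Now check the drawn product atom by atom. N1 is joined to C5 and N9 to C3, so each carbon of the old double bond has taken one nitrogen and a ring closes. Count its atoms: N1, N8, N9, C3 and C5, five in all. C5-C3 drops to a single bond, and N1-N8 drops to a single bond. The product is drawn with a double bond between N8 and N9, and its formal charges are gone. The two methyl groups stay on C5, and the methylene with its cyano group stays on C3, outside the ring. The fluorine and the cyano group take part in none of these bond changes as drawn.

Energies and bond orders need their terms stated plainly. Energies are given in electronic energy at B3LYP-D3(BJ)/def2-SVP in the gas phase and a barrier is counted from the complex of the two partners, unless something else is named. Bond orders are Wiberg bond orders in the IAO basis.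

How long are N1-C5 and N9-C3 at a point on the climb, and what bond order does each carry? 27% into the stretch of the path in which the bonds change, the electronic energy at B3LYP-D3(BJ)/def2-SVP in the gas phase stands at 19.5 kcal/mol above the complex of the two partners; N1-C5 is 2.34 Å long (bond order 0.16), N9-C3 is 2.26 Å long (0.21).

Where does the transition state lie? The transition state lies at 41% of the stretch of the path in which the bonds change.

How high does it stand? The calculation gives a barrier of 21.4 kcal/mol at B3LYP-D3(BJ)/def2-SVP in the gas phase, in electronic energy, above the complex of the two partners. Right beside it stands a barrier of 26.2 kcal/mol at ωB97M-V/def2-TZVP//B3LYP-D3(BJ)/def2-SVP in the gas phase, in electronic energy, above the complex of the two partners.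

How far have the two forming bonds come at that saddle point? At the transition state the two forming bonds stand, on average, at 35% of their change in bond order; under 40% counts as early and over 60% as late, so it is early; the per cent of the stretch measures something else, the place on the way. The path has a single stage.

And what do N1-C5 and N9-C3 look like past the transition state? 51% into the stretch of the path in which the bonds change, the electronic energy at B3LYP-D3(BJ)/def2-SVP in the gas phase stands at 20.3 kcal/mol above the complex of the two partners; N1-C5 is 2.11 Å long (bond order 0.39), N9-C3 is 1.98 Å long (0.53).

From the point at 51% of that stretch the energy has 36.3 kcal/mol yet to fall to the minimum at the product end of the path. The step carries a -16.0 kcal/mol reaction energy at B3LYP-D3(BJ)/def2-SVP in the gas phase, in electronic energy, between the minima at the two ends of the path.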